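`Fc1ccccc1[C:9]#[N+:2][S-:1].C/[CH:8]=[CH:4]\C=O>>C[C@@H:8]1[C:9](c2ccccc2F)=[N:2][S:1][C@@H:4]1C=O`

`CCC[C:9]#[N+:2][S-:1].C/[CH:8]=[CH:4]\C=O>>CCC[C:9]1=[N:2][S:1][C@@H:4](C=O)[C@H:8]1C`

The pair shown is made of two reactions of a single class: from left to right as drawn, a 1,3-dipolar cycloaddition of a nitrile sulfide to an alkene each time.

Single change between the two structures: the group on C9, 2-fluorophenyl in the 2-fluorophenyl member, propyl in the propyl member. Left-hand sides: the 2-fluorophenyl member has the nitrile sulfide `Fc1ccccc1[C:9]#[N+:2][S-:1]` and the alkene `C/[CH:8]=[CH:4]\C=O`; the propyl member has the nitrile sulfide `CCC[C:9]#[N+:2][S-:1]` and that same alkene. Each nitrile sulfide is a three-atom chain of C9, N2 and S1, drawn with a triple bond C9-N2, a positive charge on N2 and a negative charge on S1. The alkene brings the double bond C8-C4.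

Right-hand sides: one molecule each, `C[C@@H:8]1[C:9](c2ccccc2F)=[N:2][S:1][C@@H:4]1C=O` for the 2-fluorophenyl member and `CCC[C:9]1=[N:2][S:1][C@@H:4](C=O)[C@H:8]1C` for the propyl member. Each has a five-membered ring of S1, N2, C9, C8 and C4, and the formal charges are gone. Two bonds form in both members: C9-C8 and S1-C4. C8-C4 drops to a single bond. C9-N2 is drawn triple on the left-hand side and double on the right-hand side. No pair of bonded atoms comes apart.

Note on position: the group sits directly on C9, on both sides, and C9 is an atom whose bonds change. On the left-hand side C9 holds the group and the triple bond; on the right-hand side C9 is a ring atom holding the group. The fluorine of the 2-fluorophenyl group stands further off, on the ring carbon next to the one attached to C9. The propyl group is attached through the end carbon of its chain.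

Lower means further towards the negative; at 1.0 kcal/mol or less apart, two reaction energies are too close to call; only the level changes; the reaction energies stay electronic and in the gas phase; a reaction energy is, for both members, the difference between the separate, relaxed molecules of the two sides, left-hand side subtracted from right-hand side; at neither level is a structure relaxed again: reactants and products stand as optimised at B3LYP-D3(BJ)/def2-SVP.

At M06-2X/def2-TZVP, -43.2 kcal/mol is computed as the reaction energy of the 2-fluorophenyl member, -42.0 kcal/mol as that of the propyl member, so that the 2-fluorophenyl member lies 1.2 kcal/mol lower.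

The reaction energies at ωB97M-V/def2-TZVP are -48.9 kcal/mol (the 2-fluorophenyl member) and -47.7 kcal/mol (the propyl member): the 2-fluorophenyl member is lower in reaction energy by 1.2 kcal/mol.

Subtracting the 2-fluorophenyl member's reaction energy from the propyl member's gives the energy of a formal exchange: the propyl member's reaction forwards, the 2-fluorophenyl member's backwards.

The step from M06-2X/def2-TZVP to ωB97M-V/def2-TZVP changes the reaction energy of the 2-fluorophenyl member by -5.7 kcal/mol and that of the propyl member by -5.7 kcal/mol: the difference stays at +1.2 kcal/mol, the same to the tenth.

From 621 reactions of this class 1,131 pairs were formed and counted: a pair's difference changes by a median of 0.4 kcal/mol, against 6.0 kcal/mol for a reaction energy alone, both as sizes; in eight pairs out of ten the change is 0.8 kcal/mol or less; of 890 pairs with a lower member at M06-2X/def2-TZVP, that member is still the lower at ωB97M-V/def2-TZVP in 823, the other one in none, and the call is too close in 67; this pair was itself counted.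

Looking ahead to the next pair of this class, carry the difference at M06-2X/def2-TZVP over unchanged; eight times out of ten the difference at ωB97M-V/def2-TZVP lies within 0.8 kcal/mol of that; in 823 of the 890 ranked pairs the lower member stays the same; the 0.4 kcal/mol of a difference compares with 6.0 kcal/mol for a reaction energy on its own: at least double; what is measured is the change of level, not the error of either level.

In this pair the difference is the same to the tenth at both settings, within the rule's 0.8 kcal/mol; the 2-fluorophenyl member stays the lower member, at M06-2X/def2-TZVP and at ωB97M-V/def2-TZVP.

How often such an estimate holds was counted on some computed cases of the class; for further cases it may hold less often.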